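What does the barrier of a ring closure do when an aryl group, kept off every reacting atom, is changed from 2-chlorophenyl to pentafluorophenyl?

Start with the structures. Here is the 2-chlorophenyl member as drawn: `C[C:9](C)=[N+:8]=[N-:5].Clc1ccccc1C[C:2]#[CH:4]>>C[C:9]1(C)[N:8]=[N:5][C:2](Cc2ccccc2Cl)=[CH:4]1`. One partner, `C[C:9](C)=[N+:8]=[N-:5]`, carries two methyl groups on C9 and has the chain C9, N8, N5. The other, `Clc1ccccc1C[C:2]#[CH:4]`, is a terminal alkyne: C2 is triple-bonded to C4, and a methylene group links C2 to the aryl ring. The pentafluorophenyl member is drawn the same way: `C[C:9](C)=[N+:8]=[N-:5].Fc1c(F)c(F)c(C[C:2]#[CH:4])c(F)c1F>>C[C:9]1(C)[N:8]=[N:5][C:2](Cc2c(F)c(F)c(F)c(F)c2F)=[CH:4]1`. Two bonds form, C9-C4 and N5-C2, and the atoms C9, N8, N5, C2 and C4 close a ring of five atoms.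

Where, then, is the change? It stands on no atom that gains a bond, but on a neighbour of one: the methylene group lies between C2 and the aryl ring. In one member a single chlorine sits on that ring, beside the carbon that holds the methylene group. In the other, fluorine occupies all five remaining ring positions.

You now have some open questions. Does the barrier respond at all? Do the two new bonds look different at the transition state? Does the charge on a reacting atom shift? Does the end of the step shift?

Take the barrier. A word on the numbers comes along with it: energies are given in electronic energy at ωB97M-V/def2-TZVP//B3LYP-D3(BJ)/def2-SVP in the gas phase and a barrier is counted from the separated molecules, unless something else is named. Across this pair, going from the pentafluorophenyl member to the 2-chlorophenyl member raises the barrier in electronic energy above the separated molecules at ωB97M-V/def2-TZVP//B3LYP-D3(BJ)/def2-SVP in the gas phase by 2.0 kcal/mol, from 10.5 kcal/mol to 12.5 kcal/mol.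

Now look at each transition state, and you judge what you see. For the terms we need, by bond order is meant the Wiberg bond order in the IAO basis, by charge the IAO charge, at B3LYP-D3(BJ)/def2-SVP. Where on the path does each saddle point sit? The transition state is early in both members.

Which bond do you inspect? The aryl group hangs from C2, through the methylene group, and C2 is the carbon of N5-C2. Then comes C9-C4, at the far alkyne carbon. And what about the charges on those four atoms? The two members are about the same in the C9-C4 distance, the N5-C2 distance, the charge on C9, the charge on N5, the charge on C4 and the charge on C2, all at the transition state.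

Where does the step end? Each member arrives at its closed ring, `CC1(C)C=C(Cc2ccccc2Cl)N=N1` for the 2-chlorophenyl group and `CC1(C)C=C(Cc2c(F)c(F)c(F)c(F)c2F)N=N1` for the pentafluorophenyl group. In the calculation, the reaction energy in electronic energy between the separate, relaxed molecules of the two sides at ωB97M-V/def2-TZVP//B3LYP-D3(BJ)/def2-SVP in the gas phase for the pentafluorophenyl member, -62.1 kcal/mol, and that for the 2-chlorophenyl member, -61.4 kcal/mol, are about the same.

Last, set the barriers you already have beside this pair: the barrier in electronic energy above the separated molecules at B3LYP-D3(BJ)/def2-SVP in the gas phase for the pentafluorophenyl member, 7.6 kcal/mol, is lower than that for the 2-chlorophenyl member, 9.6 kcal/mol.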